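`C1C[N+:6]([O-:7])=[CH:9]C1.c1coc([C:8]#[CH:2])n1`

In the ring partner `[O-:7][N+:6]1=[CH:9]CCC1`, common to all four members, O7 carries the formal negative charge and is bonded to the positively charged N6. N6 is doubly bonded to C9, and C9 bears one hydrogen and a ring methylene. A second ring methylene sits on N6, closing a five-membered ring. The other partner is a terminal alkyne: C2 bears a hydrogen and C8 bears the group that varies. The oxazol-2-yl member reacts as `C1C[N+:6]([O-:7])=[CH:9]C1.c1coc([C:8]#[CH:2])n1>>c1coc([C:8]2=[CH:2][C@H:9]3CCC[N:6]3[O:7]2)n1`. In every member two bonds form, C9-C2 and O7-C8, and C9-N6 drops to a single bond. C2-C8, a triple bond as drawn, is a double bond in the product. The product holds a new five-membered ring, fused to the original ring along C9-N6. At the transition state the reacting atoms form a ring of five atoms in each member.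

The members differ only in the atoms attached to C8, the carbon that receives O7. C2 bears hydrogen in all four, so every difference sits on the C8 side. In `[CH:2]#[C:8]c1ncco1`, C8 is bonded directly to a carbon of the oxazole ring, the one between the ring oxygen and the ring nitrogen. In `[CH:2]#[C:8]C(F)F`, C8 bears an open-chain carbon with two fluorines and one hydrogen. In `[CH:2]#[C:8]CC#N` and `[CH:2]#[C:8]CC(=O)OC`, C8 bears a methylene, and the group beyond it is a cyano group in the cyanomethyl member and a methyl ester group in the (methoxycarbonyl)methyl member. As drawn, the series therefore has three kinds of neighbour on C8: a ring carbon, a fluorine-bearing carbon and a methylene with a further group. How high is the barrier in each case, and what changes from member to member along with it?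

Throughout, the setting, unless another is named: electronic energy, ωB97M-V/def2-TZVP//B3LYP-D3(BJ)/def2-SVP, the gas phase, with a barrier measured from the separated molecules. Beginning with the ring and the fluorine-bearing carbon, the barrier in electronic energy above the separated molecules at ωB97M-V/def2-TZVP//B3LYP-D3(BJ)/def2-SVP in the gas phase for the difluoromethyl member, 8.0 kcal/mol, is lower than that for the oxazol-2-yl member, 11.8 kcal/mol. For the two members with a methylene on C8, the barrier in electronic energy above the separated molecules at ωB97M-V/def2-TZVP//B3LYP-D3(BJ)/def2-SVP in the gas phase for the cyanomethyl member, 8.7 kcal/mol, and that for the (methoxycarbonyl)methyl member, 9.4 kcal/mol, are about the same. Across the four, the calculation gives a range of 3.8 kcal/mol between the lowest and the highest value of the barrier in electronic energy above the separated molecules at ωB97M-V/def2-TZVP//B3LYP-D3(BJ)/def2-SVP in the gas phase in the series.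

How do the products compare with the separated partners? The reaction energies come in rising order of the reaction energy in electronic energy between the separate, relaxed molecules of the two sides at ωB97M-V/def2-TZVP//B3LYP-D3(BJ)/def2-SVP in the gas phase: the cyanomethyl member, -54.5 kcal/mol, and the difluoromethyl member, -54.0 kcal/mol, and the (methoxycarbonyl)methyl member, -53.6 kcal/mol, about the same; the oxazol-2-yl member, -52.4 kcal/mol.

The transition states come next. The bond orders are of Wiberg's kind, in the IAO basis and the charges are IAO charges, at B3LYP-D3(BJ)/def2-SVP. In the calculation, the transition state is early in all four members. How long is the forming carbon-oxygen bond at each saddle point? The optimised structures have O7-C8 measuring 2.09 Å at the transition state of the difluoromethyl member, O7-C8 measuring 2.07 Å at the transition state of the cyanomethyl member and O7-C8 measuring 2.12 Å at the transition state of the (methoxycarbonyl)methyl member. Next comes O7-C8 measuring 2.30 Å at the transition state of the oxazol-2-yl member, and C9-C2 is further along than O7-C8 at the transition state of the oxazol-2-yl member.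

What do the two alkyne carbons carry at the saddle point? For the hydrogen-bearing carbon, in rising order of the charge on C2 at the transition state: the (methoxycarbonyl)methyl member, -0.28 e, and the cyanomethyl member, -0.28 e, about the same; the difluoromethyl member, -0.25 e; the oxazol-2-yl member, -0.22 e. For the carbon bearing the group, in rising order of the charge on C8 at the transition state: the difluoromethyl member, -0.02 e, and the oxazol-2-yl member, -0.01 e, about the same; the (methoxycarbonyl)methyl member, 0.03 e, and the cyanomethyl member, 0.03 e, about the same. Does the charge on C8 go along with the barrier here? Among the four members, in two of the three pairs that differ in both, the lower barrier in electronic energy above the separated molecules at ωB97M-V/def2-TZVP//B3LYP-D3(BJ)/def2-SVP in the gas phase goes with the more positive charge on C8 at the transition state, in the other one with the more negative: the two do not go one way together; in one further pair the barrier differs though that charge does not.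

Now the forming carbon-carbon bond. Across the members, in rising order of the length of C9-C2 at the transition state: the oxazol-2-yl member, 2.06 Å; the (methoxycarbonyl)methyl member, 2.15 Å; the difluoromethyl member, 2.19 Å, and the cyanomethyl member, 2.20 Å, about the same. Does the C9-C2 distance go along with the barrier here? Among the four members, in every pair that differs in both, the lower barrier in electronic energy above the separated molecules at ωB97M-V/def2-TZVP//B3LYP-D3(BJ)/def2-SVP in the gas phase goes with the longer C9-C2 distance at the transition state.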